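Let us begin with what is drawn on the board: `CC(C)/[CH:6]=[S+:4]/[O-:5].Fc1ccccc1[CH:3]=[CH2:1]>>CC(C)[C@@H:6]1[S:4][O:5][C@@H:3](c2ccccc2F)[CH2:1]1`. The dipole `CC(C)/[CH:6]=[S+:4]/[O-:5]` carries an isopropyl group on C6, with S4 in the middle and O5 at the other end. The alkene `[CH2:1]=[CH:3]c1ccccc1F` has a bare methylene end, C1, and its substituted carbon, C3, bears the 2-fluorophenyl ring. In the other reaction the dipole stays as it is and the alkene is `[CH2:1]=[CH:3]C1CC1`, with a cyclopropyl ring on C3. That is the one change, and it stands directly on an atom that gains a bond. C6-C1 forms at the methylene end and O5-C3 forms at the substituted end. On each path the reacting atoms make a ring of five atoms at the transition state, and the path is exo.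

What should the change do? The forecaster reasoned that C6-C1 would form ahead of O5-C3. It pictured C3 with electron deficiency and radical-like character at the transition state. An aryl ring should spread that deficiency through its pi system, and it should also bring the frontier orbitals of the alkene closer to those of the dipole. The ortho fluorine was thought to leave that conjugation largely intact. A cyclopropyl ring should also help through its bent bonds, but that interaction was expected to be weaker and to depend on orientation. The forecaster concluded that the 2-fluorophenyl member would have the lower barrier, and it guessed a size for the gap.

What follows is electronic energy at ωB97M-V/def2-TZVP on geometries from B3LYP-D3(BJ)/def2-SVP in the gas phase wherever nothing else is named, with each barrier counted from the separated molecules. The blind forecast that the 2-fluorophenyl member would have the lower barrier holds: the barrier in electronic energy above the separated molecules at ωB97M-V/def2-TZVP//B3LYP-D3(BJ)/def2-SVP in the gas phase for the 2-fluorophenyl member, 17.5 kcal/mol, is lower than that for the cyclopropyl member, 18.8 kcal/mol. On the size of the gap, the blind forecast of 2.0 kcal/mol for the gap by which the 2-fluorophenyl member would lie below the other, both barriers taken in electronic energy above the separated molecules at ωB97M-V/def2-TZVP//B3LYP-D3(BJ)/def2-SVP in the gas phase, came out 0.7 kcal/mol too large, which counts as a hit. Between the two barriers themselves, the barrier in electronic energy above the separated molecules at ωB97M-V/def2-TZVP//B3LYP-D3(BJ)/def2-SVP in the gas phase of the 2-fluorophenyl member lies 1.3 kcal/mol below that of the cyclopropyl member.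

Now we look at each transition state in turn, and a word on terms goes with it: by bond order is meant the Wiberg bond order in the IAO basis, by charge the IAO charge, at B3LYP-D3(BJ)/def2-SVP. Where on the path do we stand? The transition state is early in both members. The group sits on C3, one end of O5-C3. We take that bond and C6-C1 in the 2-fluorophenyl member: at the transition state of the 2-fluorophenyl member, O5-C3 is less advanced than C6-C1. How evenly do the forming bonds change in the pair? The synchronicity at the transition state of the 2-fluorophenyl member, 0.69, is smaller than that at the transition state of the cyclopropyl member, 0.75. We turn to the mean progress and to three of the reacting atoms: the two members are about the same in the mean share of their change in bond order that the two forming bonds have made, the charge on C6, the charge on O5 and the charge on C1, all at the transition state. Back on C3, the atom that carries the group, the charge on C3 at the transition state of the 2-fluorophenyl member, -0.08 e, is more negative than that at the transition state of the cyclopropyl member, -0.05 e.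

Where does the step end? The rings stand as `CC(C)[C@H]1C[C@H](c2ccccc2F)OS1` and `CC(C)[C@@H]1C[C@@H](C2CC2)OS1`, and for these the reaction energy in electronic energy between the separate, relaxed molecules of the two sides at ωB97M-V/def2-TZVP//B3LYP-D3(BJ)/def2-SVP in the gas phase for the cyclopropyl member, -36.9 kcal/mol, and that for the 2-fluorophenyl member, -36.5 kcal/mol, are about the same. One last pair of barriers goes on the board: the barrier in electronic energy above the separated molecules at B3LYP-D3(BJ)/def2-SVP in the gas phase for the cyclopropyl member, 7.7 kcal/mol, is higher than that for the 2-fluorophenyl member, 5.4 kcal/mol.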